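Exam question: how do the bonds and the energy change as the reactant passes to its product, and where on the path does the transition state lie?

Answer. At the reactant end of the path lies `C[C:3]1=[CH:5][C@@H:4](F)[O:6]1`. It holds a four-membered ring of three carbon atoms and one oxygen atom. C3 carries the methyl group and is joined by a double bond to C5. C5 is joined by a single bond to C4, and C4 carries the fluorine and one hydrogen. O6 is bonded to both C4 and C3 by single bonds. On the product side stands the open chain `C[C:3](/[CH:5]=[CH:4]\F)=[O:6]`. Here C3 still carries the methyl group and C4 still carries the fluorine. The step drawn here, read from left to right, is a four-electron ring opening of a 2H-oxete.

Set the two drawings side by side and four bonds differ. O6-C4 breaks. O6-C3 rises to a double bond. C5-C4 rises to a double bond. C3-C5 drops to a single bond. C3 stays joined to C5 and to O6, and C5 stays joined to C4, so the chain of O6, C3, C5 and C4 remains in the product. How high the path runs and where its highest point lies are open at this stage, and the calculated path has to be followed to settle them.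

For that path, energies are given in electronic energy at B3LYP-D3(BJ)/def2-SVP in the gas phase, unless something else is named, and a barrier is counted from the minimum at the reactant end of the path. Charges are IAO charges and bond orders are Wiberg bond orders in the IAO basis. The bond to look at on the path is O6-C4, the bond that breaks. At 25% of the stretch of the path in which the bonds change the electronic energy at B3LYP-D3(BJ)/def2-SVP in the gas phase is 16.1 kcal/mol above the minimum at the reactant end of the path, with O6-C4 at 1.76 Å (bond order 0.74).

Where does the transition state lie? The transition state comes at 62% of the stretch of the path in which the bonds change. How does that position rate by the bond changes? Judged by how far the bond changes have come, the transition state is central. Where on the path does O6-C4 reach its midway mark? O6-C4 is half changed at 59% of the stretch of the path in which the bonds change. How high does the path climb? The calculation finds a barrier of 30.7 kcal/mol in electronic energy above the minimum at the reactant end of the path at B3LYP-D3(BJ)/def2-SVP in the gas phase. Beside it stands a barrier of 34.0 kcal/mol in electronic energy above the minimum at the reactant end of the path at ωB97M-V/def2-TZVP//B3LYP-D3(BJ)/def2-SVP in the gas phase. In how many stages do the bonds change? Along the path the bonds change in one stage.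

Then O6-C4 once more. At 95% of the stretch of the path in which the bonds change the electronic energy at B3LYP-D3(BJ)/def2-SVP in the gas phase is 17.2 kcal/mol above the minimum at the reactant end of the path, with O6-C4 at 2.28 Å (bond order 0.13). At 95% of that stretch the path is not yet at its end: the energy there lies 38.9 kcal/mol above the minimum at the product end of the path. The step has a reaction energy in electronic energy between the minima at the two ends of the path at B3LYP-D3(BJ)/def2-SVP in the gas phase that comes to -21.7 kcal/mol.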